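A: This molecule carries three rings: a piperidine, a piperazine and a pyridine. A carbonyl links the piperidine to one piperazine nitrogen, and a methylene links the other piperazine nitrogen to the pyridine, at the carbon beside the pyridine's ring nitrogen.

B: Let me see it.

A: Here it is: `C1N([C:6]([C@@H:8]2[CH2:1][CH2:3][CH2:5][CH2:7][NH:4]2)=O)CCN(Cc2ncccc2)C1`

B: And what is the motion?

A: What happens here is a piperidine ring moving out of its chair. The ring runs C8-C1-C3-C5-C7-N4, with N4 bonded back to C8. C1, C3, C5 and C7 are plain methylene carbons. C8 is a stereocentre, and the piperazine and pyridine rings both hang from it through the carbonyl carbon C6. N4 carries H4 as its one atom outside the ring.

B: Where do the numbers come from?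

A: Energies and coordinates come from OrbMol v2, which is a neural network potential.

B: The drawing leaves several things open. How do the groups on C8 and N4 stand at the start? What shapes do the two ends of the step take? How deep does the ring pucker along the way, and what does N4 do meanwhile? How much energy does the passage take?

A: In the chair, C6 on C8 is equatorial and H4 on N4 is axial. The two minima are a chair and a twist-boat.

B: And the ring along the path?

A: The ring's puckering amplitude is 0.54 Å in the chair, 0.60 Å at the top and 0.79 Å in the twist-boat. The angle sum at N4 is about 335° in the chair, 338° at the top and about 330° in the twist-boat.

B: Now the energies.

A: Barriers count from the starting minimum, in gas-phase electronic energy, if nothing else is said. The passage takes a 9.9 kcal/mol barrier in electronic energy, and the same step carries a barrier of 9.9 kcal/mol in free energy at 298 K, low modes after Grimme. The path was traced from a single starting conformer.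

B: Where does the step finish?

A: The end lies 4.6 kcal/mol above the start in electronic energy. In free energy at 298 K, the end minus the start is 4.6 kcal/mol.

B: What does the twist-boat face?

A: It faces a barrier of 5.3 kcal/mol in electronic energy for the way back.

B: What reference stands behind these energies?

A: The potential approximates ωB97M-V with def2-TZVPD.

B: And what comes after the twist-boat?

A: The step stops before the inverted chair, which was not calculated.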